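The step as drawn is `Clc1cccc(C2([S@@H+:5][SiH2-:4])CC2)c1>>Clc1cccc(C2([S:5][SiH3:4])CC2)c1`. As drawn, from left to right, this step is a shift of a hydrogen from sulfur to silicon in the Lewis adduct of a silylene with a single thiol molecule, the second half of the insertion into the S-H bond, computed in the gas phase. On the left, S5 carries three partners: Si4, H5 and a carbon of a cyclopropane ring. That ring carbon also bears a benzene ring, and the chlorine on the benzene ring stands meta to the point of attachment. S5 has a formal positive charge. Its neighbour Si4 has a formal negative charge and carries two hydrogens. With three different partners, S5 is drawn as a stereocentre in the labelled reactant. The atom on the move is H5, which passes from S5 to Si4: S5-H5 breaks and Si4-H5 forms in the same step. Si4 and S5 are directly bonded, so H5 shifts between two neighbouring atoms. On the right, both formal charges are gone. S5 is a neutral sulfur with two partners, Si4 and the ring carbon, and has no stereo mark. Si4 carries three hydrogens, the former H5 among them. Every structure stays as optimised in the gas phase; a solvent model changes the energy alone; barriers are told in electronic energy, at B3LYP-D3(BJ)/def2-SVP; as its zero a barrier has the reactant at its lowest located minimum. For this step the calculation gives a barrier of 15.1 kcal/mol in the gas phase and of 19.0 kcal/mol in a conductor-like polarizable continuum model of acetonitrile; the shift with the change of medium is +3.9 kcal/mol. With 141 steps of this class counted, the median shift of the barrier is +3.7 kcal/mol; eight of ten lie between +2.8 kcal/mol and +4.6 kcal/mol; this step belongs to those counted and lies within that span. As for a further step of this class, the barrier in the gas phase plus 3.7 kcal/mol serves as the estimate of the one in the conductor-like model of acetonitrile; the margin that goes with the estimate is 0.9 kcal/mol (so far does the span reach from its median); the margin is on the shift alone, not on how true the continuum model is. For the step at hand, 15.1 kcal/mol plus 3.7 kcal/mol gives 18.8 kcal/mol; the calculation in the conductor-like model of acetonitrile gives 19.0 kcal/mol; the two lie 0.2 kcal/mol apart, inside the margin; the barrier in the gas phase, left as it is, lies 3.9 kcal/mol from the value computed in the conductor-like model of acetonitrile.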